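When people quote the barrier of a step like this one, which of the several possible numbers do they mean?

Let us begin with the drawing, because every number belongs to these structures: `FC(F)(F)[C:1]#[N+:6][S-:7].C[C:5](c1cccs1)=[O:9]>>C[C@:5]1(c2cccs2)[C:1](C(F)(F)F)=[N:6][S:7][O:9]1`. On the left, C1 carries a trifluoromethyl group and a triple bond to N6. N6 carries a positive formal charge and is bonded to S7, which carries a negative formal charge. In the other partner, C5 bears a methyl group and a thiophene ring, and a double bond joins it to O9. Two bonds form, C1-C5 and S7-O9. C5-O9 drops to a single bond, and the bond between C1 and N6 is drawn double on the right. The product has a five-membered ring.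

As drawn, from left to right, this step is a 1,3-dipolar cycloaddition of a nitrile sulfide to a carbonyl group. This way round is one of two ways in which these two partners could add; calculation alone does not settle which way such partners take in an experiment.

That leaves three questions. How high is the saddle point between these two ends? Is that height one number, or does it depend on how the energy is evaluated and on what surrounds the molecules? And where does the step end?

Any height needs a stated convention: unless something else is named, barriers are counted from the separated molecules and given in electronic energy, in the gas phase, at ωB97M-V/def2-TZVP//B3LYP-D3(BJ)/def2-SVP. On that footing, the calculation arrives at a barrier of 17.0 kcal/mol above the separated molecules, in electronic energy at ωB97M-V/def2-TZVP//B3LYP-D3(BJ)/def2-SVP in the gas phase.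

Now hold the structures still and vary only the way their energy is evaluated. Here is the same saddle point under five treatments: on the geometries optimised at B3LYP-D3(BJ)/def2-SVP, the saddle point's and those of the minima on both sides, the barrier in electronic energy above the separated molecules in the gas phase comes to 14.3 kcal/mol at B3LYP-D3(BJ)/def2-SVP, 17.8 kcal/mol at B3LYP-D3(BJ)/def2-TZVP, 17.9 kcal/mol at M06-2X/6-311+G(d,p), 17.7 kcal/mol at ωB97X-D/def2-SVP and 17.0 kcal/mol at ωB97M-V/def2-TZVP.

Each alternative can also be set against the treatment that produced the geometries, which serves as our reference. One comparison keeps the functional and changes the basis set: from B3LYP-D3(BJ)/def2-SVP to B3LYP-D3(BJ)/def2-TZVP//B3LYP-D3(BJ)/def2-SVP the barrier, counted from the separated molecules, rises by 3.5 kcal/mol; both barriers are in electronic energy in the gas phase. Another changes both the functional and the basis set: from B3LYP-D3(BJ)/def2-SVP to M06-2X/6-311+G(d,p)//B3LYP-D3(BJ)/def2-SVP the barrier, counted from the separated molecules, rises by 3.6 kcal/mol; both barriers are in electronic energy in the gas phase. A third keeps the basis set and changes the functional: from B3LYP-D3(BJ)/def2-SVP to ωB97X-D/def2-SVP//B3LYP-D3(BJ)/def2-SVP the barrier, counted from the separated molecules, rises by 3.4 kcal/mol; both barriers are in electronic energy in the gas phase.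

The last thing varied is the medium around the molecules, with two solvents and two continuum models for each. Take the polar-sounding name aside and simply read them in turn. For the first solvent, at B3LYP-D3(BJ)/def2-SVP, in electronic energy, a conductor-like polarizable continuum model of acetonitrile in place of the gas phase raises the barrier, counted from the separated molecules, by 3.2 kcal/mol. With its second model, at B3LYP-D3(BJ)/def2-SVP, in electronic energy, the SMD (solvation model based on density) continuum model of acetonitrile in place of the gas phase raises the barrier, counted from the separated molecules, by 4.3 kcal/mol. Turning to the other solvent, at B3LYP-D3(BJ)/def2-SVP, in electronic energy, a conductor-like polarizable continuum model of toluene in place of the gas phase raises the barrier, counted from the separated molecules, by 1.7 kcal/mol. With its second model, at B3LYP-D3(BJ)/def2-SVP, in electronic energy, the SMD (solvation model based on density) continuum model of toluene in place of the gas phase raises the barrier, counted from the separated molecules, by 3.2 kcal/mol.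

Beyond the saddle point lies the ring product, and that end has its own numbers.

The step ends with a reaction energy that comes to -23.5 kcal/mol between the minima at the two ends of the path, in electronic energy at ωB97M-V/def2-TZVP//B3LYP-D3(BJ)/def2-SVP in the gas phase. The geometry calculation gives a reaction energy that comes to -8.0 kcal/mol between the minima at the two ends of the path, in electronic energy at B3LYP-D3(BJ)/def2-SVP in the gas phase.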